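`Brc1ccc([C:8]([O:9][CH2:5][CH:2]=[CH2:3])=[CH2:6])cc1`

Six atoms make up the ring in which the bonds change: C8, O9, C5, C2, C3 and C6. The starting molecule, `Brc1ccc([C:8]([O:9][CH2:5][CH:2]=[CH2:3])=[CH2:6])cc1`, is an ether, and its oxygen, O9, links two carbon fragments. On one side stands C8, which is double-bonded to the methylene end C6 and carries a para-bromophenyl group. On the other side stands C5, a methylene carbon joined to C2; C2 bears one hydrogen and is double-bonded to the methylene end C3.

In the step as drawn, C6-C3 forms and O9-C5 breaks. The other four bonds of the ring change their order: C8-O9 rises to a double bond, C5-C2 rises to a double bond, C6-C8 drops to a single bond, and C2-C3 drops to a single bond.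

Among the five ring carbons, C8 alone bears a group other than hydrogen. C6, C3 and C5 each carry two hydrogens, and C2 carries one. The benzene ring lies outside the ring of reacting atoms, and its bromine atom stands opposite the carbon attached to C8.

The product, `Brc1ccc([C:8](=[O:9])[CH2:6][CH2:3][CH:2]=[CH2:5])cc1`, is a ketone with a terminal double bond. The para-bromophenyl group remains on C8, which is now the carbonyl carbon, and O9 is the carbonyl oxygen. From C8 an open chain runs through C6 and C3, two methylene carbons, to C2, which keeps its one hydrogen. C5, once attached to the oxygen, is now the methylene end of that chain.

A card of this reaction's class is counted over 45 reactions that we have computed ourselves, each with a path that joins its two ends; each is, as drawn, a Claisen-type [3,3]-sigmatropic rearrangement of an allyl vinyl or allyl aryl ether, sulfide or amine; all of them are computed here along the path that passes through a boat-shaped saddle point, and start from an allyl vinyl ether with at most one group, at position 2. The level is ωB97M-V/def2-TZVP//B3LYP-D3(BJ)/def2-SVP in the gas phase, the energies are electronic, and a barrier counts from the minimum at the reactant end of the path. On the card the middle eight tenths of the barriers run from 26.7 kcal/mol to 35.8 kcal/mol, around a median of 33.2 kcal/mol. As an estimate for a member left out, the median of the others has a mean absolute error of 2.0 kcal/mol; for 62% of the members it lies within two kcal/mol. For this reaction the estimate, the median of the other members, is 33.2 kcal/mol. Its calculated barrier is 33.0 kcal/mol. That lies inside the span of the card's middle eight tenths. The estimate missed by 0.2 kcal/mol, too high; that is smaller than the card's mean error of 2.0 kcal/mol. At the saddle point, for C6-C3 eight of ten of the card's reactions have 2.39 Å to 2.53 Å, the card estimates 2.40 Å, and the calculation gives 2.39 Å; for O9-C5 eight of ten of the card's reactions have 1.92 Å to 1.97 Å, the card estimates 1.94 Å, and the calculation gives 1.93 Å. The saddle point is central, judged by how far the bond changes have come.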